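How high is the barrier of this step, `CC[C@@]1(C)C[C@@H:1]2[CH:5]=[N:8][C@@:9]1(C)[N:6]=[N:2]2>>CC[C@@]1(C)C[CH:1]=[CH:5][N:8]=[C:9]1C.[N:2]#[N:6]`, and what do I allow for on a next step of its kind?

Two bonds have to break: C9-N6 and N2-C1. As drawn, from left to right, this step is a retro-Diels-Alder loss of dinitrogen from the bicyclic adduct of an azine and an alkene.

Let us read the reactant from its drawing. It is a bicycle of eight ring atoms with C1 and C9 as bridgeheads, joined by three bridges of two atoms each. One bridge is the nitrogen-nitrogen double bond, with N2 on C1 and N6 on C9. The second is the carbon-nitrogen double bond, with C5 on C1 and N8 on C9. The third is saturated: a methylene group on C1 and, on C9, a quaternary carbon bearing a methyl and an ethyl group.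

N2 and N6 leave as dinitrogen, and N6-N2 rises to a triple bond. The six-membered ring that remains holds C1-C5, which rises to a double bond, and C9-N8, which rises to a double bond; C5-N8 drops to a single bond. C1 and C5 each bear one hydrogen, and C9 bears a methyl group.

Geometries from B3LYP-D3(BJ)/def2-SVP; on them electronic energies in the gas phase, barriers from the reactant at its lowest located minimum. From B3LYP-D3(BJ)/def2-SVP to B3LYP-D3(BJ)/def2-TZVP this step's barrier goes from 6.9 kcal/mol to 5.6 kcal/mol: by -1.3 kcal/mol. The class's own record, 376 steps computed alike: a median move of -1.3 kcal/mol, eight of ten from -1.5 kcal/mol to -1.1 kcal/mol: this step lies inside that span. In eight of ten or more of these steps the class's median, added to the barrier at B3LYP-D3(BJ)/def2-SVP, gave the barrier at B3LYP-D3(BJ)/def2-TZVP to within 0.2 kcal/mol: on a next step of the class computed alike allow for that much. If nothing is added, this step's barrier at B3LYP-D3(BJ)/def2-SVP is 1.3 kcal/mol off the one at B3LYP-D3(BJ)/def2-TZVP; the class's median added gives a sum of 5.6 kcal/mol, 0.0 kcal/mol away: within the allowance. This step belongs to the 376 steps counted.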